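Problem. The reaction is `C[C:1]1(C)[CH2:6][O:2][CH:3]1O>>C[C:1](C)=[CH:3]O.[O:2]=[CH2:6]`, in which a ring of four atoms gives an enol and formaldehyde. How high is the barrier above the reactant, and what are the C1-C6 and C3-O2 distances at the transition state? Bond orders (Wiberg, IAO basis) and IAO charges are ours, at B3LYP-D3(BJ)/def2-SVP on the geometries of the RGD1 data set. The saddle point and the energies are that set's own: electronic energies at B3LYP-D3/TZVP in the gas phase, each side as the set optimised it, each molecule on its own. The set assigned the saddle point to this reaction with a trained classifier, and it reports no path followed from it at a DFT level.

Which bonds change? In the reactant, C1, C6, O2 and C3 make up the ring; C1 bears two methyl groups and C3 bears a hydroxyl group. C1-C6 breaks and C3-O2 breaks. C1-C3 rises to a double bond, and C6-O2 rises to a double bond. At the saddle point the reacting atoms form a ring of four atoms.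

How stretched should each breaking bond be? The forecaster reasoned that a ring of this size would not give up both bonds evenly. It reasoned that loosening C3-O2 would put positive charge on C3, where the lone pair of the hydroxyl group could support it. The forecaster thought that breaking C1-C6 would lack such help, so it expected C3-O2 to be the more stretched of the two. It also reasoned that charge separation should be costly without a medium, so that C1-C6 would be noticeably stretched as well.

What does the optimised saddle point show? It has lengths of 1.75 Å for C1-C6 and 2.28 Å for C3-O2 at the transition state. For the carbon-carbon bond, the forecast of 1.75 Å for C1-C6 is exactly the calculated value and counts as a hit. The forecast of 2.15 Å for C3-O2 is 0.13 Å shorter than the calculated value and counts as a hit.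

How far has each bond changed there? In bond order, C1-C6 stands at 34% of its change in bond order, and C3-O2 stands at 73% of its change in bond order.

How high should the barrier be? The forecaster assumed a high value for simple rings of this kind. It expected the hydroxyl group on C3 and the methyl groups on C1 to bring that value down, and it thought the functional would take off a little more.

The calculation finds a barrier above the reactant that comes to 53.8 kcal/mol. On this height, the blind forecast of 54.0 kcal/mol for the barrier lies 0.2 kcal/mol over the calculated value and counts as a hit.

What of the other side? The two products give a reaction energy of 11.9 kcal/mol. The back reaction has a reverse barrier above the separate products that comes to 41.9 kcal/mol.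

Answer: a barrier of 53.8 kcal/mol above the reactant at B3LYP-D3/TZVP; C1-C6 at 1.75 Å and C3-O2 at 2.28 Å at the transition state.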